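`C/[N+:7]([CH2-:1])=[CH:9]\C.C[C:8]#[C:3]CO>>C[N:7]1[CH2:1][C:3](CO)=[C:8](C)[C@H:9]1C`

`C/[N+:7]([CH2-:1])=[CH:9]\C.CO[C:3]#[C:8]C>>CO[C:3]1=[C:8](C)[C@H:9](C)[N:7](C)[CH2:1]1`

The two reactions shown share their class: either one, taken from left to right as drawn, is a 1,3-dipolar cycloaddition of an azomethine ylide to an alkyne.

The hydroxymethyl member and the methoxy member start from the same azomethine ylide on the left-hand side. In it, N7 carries a methyl group, a double bond to C9 and a single bond to C1, with the positive charge drawn on N7 and the negative charge on C1. C9 carries a methyl group. The other molecule on the left-hand side of each reaction is an alkyne, with a triple bond between C3 and C8 and a methyl group on C8. The right-hand side of each reaction is one neutral molecule with a ring of five atoms: N7, C1, C3, C8 and C9. The right-hand side has two new bonds, C9-C8 and C1-C3. C9-N7 drops to a single bond. C8-C3, triple on the left-hand side, is double on the right-hand side. The one group that differs stands on C3 on both sides, directly on an atom whose bonds change. The hydroxymethyl member has a hydroxymethyl group there, attached through its methylene carbon, with the oxygen one atom further off. The methoxy member has a methoxy group there, attached through its oxygen.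

A difference of 1.0 kcal/mol or less is too close to call; above that, the lower reaction energy is the more negative or less positive one; reactants and products keep their gas-phase structures, and the solvent model is applied to these in a single-point calculation; both reaction energies are defined alike: the difference between the separate, relaxed molecules of the two sides, with the left-hand side subtracted; neither the kind of energy nor the level changes: each number is an electronic reaction energy at B3LYP-D3(BJ)/def2-SVP.

For the reaction energy in the gas phase the calculation returns -88.6 kcal/mol for the hydroxymethyl member and -94.9 kcal/mol for the methoxy member, so that the methoxy member lies 6.3 kcal/mol lower.

The reaction energies in a conductor-like polarizable continuum model of acetonitrile are -85.3 kcal/mol (the hydroxymethyl member) and -91.8 kcal/mol (the methoxy member); the two differ by 6.5 kcal/mol, with the methoxy member the lower.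

The methoxy member's reaction energy less the hydroxymethyl member's equals the energy of an exchange on paper, in which the methoxy member's reaction runs forwards and the hydroxymethyl member's backwards.

Putting the conductor-like model of acetonitrile in place of the gas phase shifts the hydroxymethyl member's reaction energy by +3.3 kcal/mol and the methoxy member's by +3.1 kcal/mol; the difference was -6.3 kcal/mol and becomes -6.5 kcal/mol: a change of 0.2 kcal/mol.

For this class the count runs over 545 pairs, which draw on 374 reactions: a reaction energy shifts by 4.2 kcal/mol in the median, a difference by 0.8 kcal/mol (sizes only); eight in ten differences change by 1.5 kcal/mol at most; 468 pairs can be ranked in the gas phase, and in the conductor-like model of acetonitrile the ranking is unchanged in 444, reversed in none and lost, as too close, in 24; this pair is part of that count.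

In the case of one more pair from this class, carry the difference in the gas phase over unchanged; eight times out of ten the difference in the conductor-like model of acetonitrile lies within 1.5 kcal/mol of that; in 444 of the 468 ranked pairs the lower member stays the same; one reaction energy alone shifts by 4.2 kcal/mol in the median, at least double the 0.8 kcal/mol of a difference; what is measured is the change of medium, not the error of the continuum model.

For this pair the rule is off by 0.2 kcal/mol, a miss within the 1.5 kcal/mol that covers eight pairs in ten; the ranking is the same both times: the methoxy member lies lower in the gas phase and in the conductor-like model of acetonitrile.

How often such an estimate holds was counted on some computed cases of the class; for further cases it may hold less often.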